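Two bonds have to be made in `CCOC(=O)[C:9]#[N+:4][S-:6].Fc1ccc([CH:5]=[O:7])cc1>>CCOC(=O)[C:9]1=[N:4][S:6][O:7][C@H:5]1c1ccc(F)cc1`: C9-C5 and S6-O7. The step drawn here, read from left to right, is a 1,3-dipolar cycloaddition of a nitrile sulfide to a carbonyl group. This way round is one of two ways in which these two partners could add; calculation alone does not settle which way such partners take in an experiment. The ester partner is an ethyl ester whose carbonyl carbon is joined to C9. C9 is triple-bonded to N4, which carries a formal positive charge, and N4 is bonded to the terminal sulfur S6, which carries a formal negative charge. The aldehyde partner has C5 as its aldehyde carbon, bearing one hydrogen and a benzene ring with a fluorine para to C5, and O7 as its oxygen, double-bonded to C5. C9-C5 joins the carbon end of the nitrile sulfide to the aldehyde carbon, and S6-O7 joins its sulfur end to the aldehyde oxygen. C9-N4 drops to a double bond, and C5-O7 drops to a single bond. The product holds a new five-membered ring of two carbons, one nitrogen, one sulfur and one oxygen, and it carries no formal charges. C5 is now a stereocentre, drawn as a single configuration, bearing hydrogen, the fluorophenyl ring, O7 and C9. C9 bears the ester group and a double bond to N4, and S6 is bonded to N4 and O7. Gas phase, electronic energies, barriers from the separated molecules; the geometries come from B3LYP-D3(BJ)/def2-SVP. +3.0 kcal/mol: by so much this step's barrier moves from B3LYP-D3(BJ)/def2-SVP, 11.6 kcal/mol, to B3LYP-D3(BJ)/def2-TZVP, 14.6 kcal/mol. The class's own record, 52 steps computed alike: a median move of +3.3 kcal/mol, eight of ten from +2.4 kcal/mol to +4.2 kcal/mol: this step lies inside that span. Take the barrier at B3LYP-D3(BJ)/def2-SVP of a next step computed alike and add the median of its class; the barrier at B3LYP-D3(BJ)/def2-TZVP should lie within 0.9 kcal/mol of that: eight of ten or more of the counted steps lay inside. The bare distance between this step's two barriers is 3.0 kcal/mol; once the median is added the distance is 0.3 kcal/mol (the sum: 14.9 kcal/mol): within the allowance. This step does not belong to the 52 steps counted.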